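The reactant `C=[C:5](O/[C:7](C)=[CH:1]/N)[OH:9]` carries two alkene units joined through a bridging oxygen. C5 bears a terminal methylene group, the hydroxyl oxygen O9 and the bridging oxygen. C7, on the other side of that oxygen, bears a methyl group and is drawn with a double bond to C1, and C1 in turn bears the amino group. In the product `C=[C:5]1O[C:7]1(C)[CH:1](N)[OH:9]` C5, C7 and the bridging oxygen make a three-membered ring, the methylene group remains on C5, and C1 holds both the amino group and the hydroxyl group.

Setting the two drawings side by side gives the list of changes. C5-C7 forms, and this new bond closes the three-membered ring. C1-O9 forms, while C5-O9 breaks. C7-C1 drops to a single bond. The reacting atoms C5, C7, C1 and O9 make up a ring of four atoms at the saddle point.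

What would one expect from the structures alone? The forecaster reasoned that the amino group would make C7 the nucleophilic carbon. It reasoned that C5 would become a cationic centre supported by the bridging oxygen once O9 loosened. The forecaster pictured positive charge arriving at C1, where O9 would then be captured. From this it expected the breaking carbon-oxygen bond to be further along than the forming one at the transition state. Both carbon-oxygen distances were expected to be long, and the forecaster thought that the breaking one would be slightly the shorter. The forecaster judged that a tight geometry and a less stable product should give a high barrier.

The geometry of the saddle point comes next. For the ring-closing bond the calculation gives C5-C7 at 1.54 Å at the transition state. On the two carbon-oxygen contacts, C5-O9 at the transition state, 1.74 Å, is shorter than C1-O9, 1.98 Å. On the forming contact: the blind forecast of 2.10 Å for C1-O9 at the transition state was 0.12 Å too long, which counts as a hit. On the breaking contact: the forecast of 2.05 Å for C5-O9 was 0.31 Å too long.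

Lengths of different kinds of bond are awkward to set against one another, and bond orders offer a common scale. Throughout, bond orders are Wiberg bond orders in the IAO basis and charges are IAO charges, at B3LYP-D3(BJ)/def2-SVP on the data set's geometries. The calculation gives a C5-C7 bond order of 0.76 at the transition state and a C7-C1 bond order of 1.07. On how far the carbon-carbon bond has come: C5-C7 has made 78% of its change in bond order. For the oxygen transfer, C5-O9 has made 52% of its change in bond order, and C1-O9 has made 41% of its change in bond order. Against either of these the ring closure stands out: C5-C7 is further along than C1-O9 at the transition state, and C5-C7 is further along than C5-O9 at the transition state. On the two carbon-oxygen bonds: the blind forecast that C5-O9 would be further along than C1-O9 at the transition state has the numbers leaning in its favour: they put C5-O9 ahead, though not by enough on every measure for a firm call. On the position of the saddle point as a whole, the three forming and breaking bonds have made 57% of their change in bond order on average at the transition state, and the transition state is central.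

Where does the charge sit in this four-membered arrangement? The calculation gives a charge of -0.59 e on O9 at the transition state and a charge of 0.34 e on C5. The two carbons of the former double bond carry a charge of 0.13 e on C1 and a charge of 0.13 e on C7.

The energies remain. For these, the level is B3LYP-D3/TZVP in the gas phase and the energies are given in electronic energy, unless something else is named; a barrier is counted from the reactant as the data set optimised it on its own. The RGD1 data set gives the energies, at B3LYP-D3/TZVP; ours, on the set's geometries, are the bond orders and charges, at B3LYP-D3(BJ)/def2-SVP; the set assigned the saddle point to this reaction with a trained classifier, and it reports no path followed from it at a DFT level. The calculation gives a 73.2 kcal/mol barrier in electronic energy at B3LYP-D3/TZVP in the gas phase (above the reactant as the data set optimised it on its own). On the height of the barrier: the blind forecast of 42.0 kcal/mol for the barrier in electronic energy at B3LYP-D3/TZVP in the gas phase (above the reactant as the data set optimised it on its own) was 31.2 kcal/mol too low. Between the two sides the calculation gives a reaction energy of 10.8 kcal/mol in electronic energy at B3LYP-D3/TZVP in the gas phase (between the molecules of the two sides, each as the data set optimised it on its own). For the way back it gives a reverse barrier of 62.4 kcal/mol in electronic energy at B3LYP-D3/TZVP in the gas phase (above the product as the data set optimised it on its own).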